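How far does the barrier of `C[CH:7]=[O:9].N[NH:1][CH3:4]>>C[C@H:7]([O:9][CH3:4])[NH:1]N` depend on the calculation behind it, and what should I allow for on a next step of its class?

The bonds N1-C7 and C4-O9 have to be made, the bond C4-N1 has to be broken, and C7-O9 drops to a single bond in this step. By its class are meant the steps of two public data sets, computed anew, that share its pattern of bonds formed, broken and changed in order between the same elements.

Now let us look at the two molecules one at a time. The first is acetaldehyde, `C[CH:7]=[O:9]`. Its carbonyl carbon, C7, carries a methyl group and a hydrogen, and its double bond runs to the carbonyl oxygen, O9, which carries nothing else. The second is methylhydrazine, `N[NH:1][CH3:4]`. Its reacting nitrogen, N1, carries three things: the methyl carbon C4, one hydrogen, and the other nitrogen, which is an amino group with two hydrogens of its own. C4 is the carbon that passes from N1 to O9, and its three hydrogens stay on it. The methyl group on C7 and the amino group on N1 stand outside the bonds that change, and the nitrogen-nitrogen bond is the same on both sides of the arrow. Two neutral molecules enter, and one neutral molecule leaves. At the saddle point the reacting atoms N1, C7, O9 and C4 form a ring of four atoms.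

In the product, `C[C@H:7]([O:9][CH3:4])[NH:1]N`, C7 bears four different groups: its methyl group, its hydrogen, a methoxy oxygen and the hydrazine nitrogen N1. That makes C7 a stereocentre, drawn with one configuration.

Electronic energies in the gas phase, barriers from the separated molecules; both levels on geometries from B3LYP-D3(BJ)/def2-SVP. -1.4 kcal/mol: by so much this step's barrier moves from M06-2X/def2-TZVP, 64.4 kcal/mol, to ωB97M-V/def2-TZVP, 63.0 kcal/mol. Over 121 steps of the class, computed alike, that change has a median of -1.0 kcal/mol; its middle eight tenths run from -2.4 kcal/mol to -0.1 kcal/mol: this step lies inside that span. Add the class's median to a barrier at M06-2X/def2-TZVP: in eight of ten or more of these steps the sum lay within 1.4 kcal/mol of the barrier at ωB97M-V/def2-TZVP; on a next step of the class allow for as much. For this step too the sum came within the allowance: 63.4 kcal/mol, 0.4 kcal/mol from its barrier at ωB97M-V/def2-TZVP; without the median added the miss is 1.4 kcal/mol; this step is itself among the 121 steps counted.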